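`C[C:4]#[N+:6][C-:3](C1CC1)[C:8](C)=[O:7]`

Notes to self on a single ring closure. How close do C4 and O7 have to come before this step tips over to the product?

Start with the drawing: `C[C:4]#[N+:6][C-:3](C1CC1)[C:8](C)=[O:7]>>C[c:4]1[n:6][c:3](C2CC2)[c:8](C)[o:7]1`. As drawn, from left to right, this step is a ring closure of a C-acyl nitrile ylide to an oxazole.

C4 carries a methyl group and a triple bond to N6. N6 is drawn with a plus, and its neighbour C3 with a minus. C3 also carries the three-membered ring and is joined to C8, which bears a second methyl group and the double bond to O7. The chain runs from O7 through C8, C3 and N6 to C4, so joining its two ends closes a ring. The drawn product has a five-membered ring.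

One bond forms, C4-O7, and none breaks. Around the new ring, C8-O7 drops to a single bond and C3-C8 gains double-bond character, while C4-N6 gives up its triple bond. Open points: how far has the new bond come at the saddle point, what are the other three bonds doing there, and does O7 give up electrons to C4 on the way?

Charges are IAO charges and bond orders are Wiberg bond orders in the IAO basis, at B3LYP-D3(BJ)/def2-SVP. For the new bond, the optimised saddle point has C4-O7 at 2.45 Å at the transition state. Then comes C4-O7 at 1.36 Å at the product end of the path. In terms of bond order, C4-O7 has covered 11% of the way to its product bond order at the transition state. The bonds already present in that structure show a bond order of 1.66 for C8-O7 and a bond order of 1.15 for C3-C8, alongside a bond order of 2.11 for C4-N6. The transition state is early.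

Now the electrons. The oxygen end starts as O7 with a charge of -0.45 e at the reactant end of the path and stands as O7 with a charge of -0.46 e at the transition state. Its partner pairs C4 with a charge of 0.04 e at the reactant end of the path with C4 with a charge of 0.13 e at the transition state.

Last open points: how high is the barrier, and where does the step end? Unless something else is named, an energy here is an electronic energy at M06-2X/def2-TZVP on geometries from B3LYP-D3(BJ)/def2-SVP in the gas phase, and a barrier is counted from the minimum at the reactant end of the path. The calculation gives a barrier in electronic energy above the minimum at the reactant end of the path at M06-2X/def2-TZVP//B3LYP-D3(BJ)/def2-SVP in the gas phase that comes to 3.5 kcal/mol. The step closes with a reaction energy of -50.9 kcal/mol in electronic energy between the minima at the two ends of the path at M06-2X/def2-TZVP//B3LYP-D3(BJ)/def2-SVP in the gas phase.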